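Which bonds have to be made and broken in `CCC[CH2:6][CH2:3][O:4][C:7](C)=[O:5]>>CCC[CH:6]=[CH2:3].C[C:7](=[O:4])[OH:5]`?

The step drawn here, read from left to right, is an ester pyrolysis (syn elimination of an acid from a carboxylic or carbonic ester).

Three bonds change outright: H6-O5 forms, while H6-C6 and C3-O4 break. H6 passes from C6 to O5. The left side is one molecule, the ester `CCC[CH2:6][CH2:3][O:4][C:7](C)=[O:5]`. Its unbranched chain of five carbons ends in C3, which bears O4. C6 is joined to C3 and bears H6, a second hydrogen and a propyl group. O4 links C3 to C7, and C7 carries a methyl group and the double-bonded O5. The right side is two molecules. In the alkene `[CH2:3]=[CH:6]CCC`, C6-C3 rises to a double bond, C3 is a methylene end, and C6 bears the propyl group. In the acid `C[C:7](=[O:4])[OH:5]`, which is acetic acid, O4-C7 rises to a double bond, C7-O5 drops to a single bond, and O5 bears the former H6.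

Electronic energies in the gas phase are used throughout; each reaction energy is taken between the separate, relaxed molecules of the two sides; one set of geometries, optimised at B3LYP-D3(BJ)/def2-SVP, serves both levels.

This step's reaction energy reads 20.1 kcal/mol at B3LYP-D3(BJ)/def2-SVP and 16.5 kcal/mol at ωB97M-V/def2-TZVP: a shift of -3.6 kcal/mol.

For this class (220 counted steps), shifts run from -3.3 kcal/mol to -0.9 kcal/mol in eight cases of ten, with a median of -2.0 kcal/mol; this step, one of those counted, lies under that span.

Given a further step of the class, the estimate of the reaction energy at ωB97M-V/def2-TZVP is the value at B3LYP-D3(BJ)/def2-SVP less 2.0 kcal/mol, with a margin of 1.3 kcal/mol, as far as that span reaches from the median; such a margin covers the move from one level to the other and says nothing of the error left at the second.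

This step by the rule: 20.1 kcal/mol less 2.0 kcal/mol comes to 18.1 kcal/mol, against 16.5 kcal/mol at ωB97M-V/def2-TZVP; the two values lie 1.6 kcal/mol apart, outside the margin.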